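`s1c([c:7]([c:8](-[c:5]2[c:9](ccc[cH:1]2)[O:3]C)[c:6]1[C:11](=[O:10])O)[C:2]#N)SC(C)C`, case A, opens at an isopropyl group whose sulfur sits on a thiophene ring; past the ring sulfur stands C6 with its carboxylic acid, and the next ring carbon, C8, holds the bond C5-C8 to a benzene ring with a methoxy group. `[c:21]1([c:19]([cH:15]c(-c2cc3c(o2)cccc3)nc1OC)-[c:16]1[c:17]([O:12]C)cc(c[cH:14]1)OC)[C:13]#N`, case B, opens at a benzofuran whose furan ring joins a pyridine ring; past the ring nitrogen and a carbon with a methoxy group stands C21 with its nitrile, and the next ring carbon, C19, holds the bond C19-C16 to a benzene ring with methoxy groups at C17 and opposite C16. Each shows a rotation around the bond between two aromatic rings, through the flat form. Each moving bond joins two aromatic carbons, with a nitrile on the heteroaromatic side and a methoxy group on the benzene side. Both geometries and energies stem from a neural network potential named OrbMol v2. The moving parts differ at one flank, where the carboxylic acid of case A stands in the place of a ring hydrogen in case B. The molecules differ in more than the groups next to the axis. Thiophene stands against pyridine, and the benzofuran and the extra methoxy groups belong to case B alone.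

Start and end are drawn alike, and the drawing of case A comes first. Next to the axis of case A, C6 bears an acyl carbon, C7 bears a cyano group, C9 bears a methoxy group and C1 bears a hydrogen. At the transition state C9 of case A faces C7 and C1 faces C6. The twist of one ring against the other of case A moves from about 60° through 3° at the saddle point to about 60°. The torsion C9-C5-C8-C6 of case A measures 174° at the saddle point. Where C9 of case A passes C7, the nearest approach is O3···C2 at 2.41 Å; where C1 of case A passes C6, H1···C11 closes to 2.20 Å at the saddle point. At the saddle point C5-C8 of case A comes to 1.50 Å; it is 1.48 Å at the start and 1.48 Å at the end. The angle C9-C5-C8 of case A reads 124° in the transition state, against 119° at the start and 119° at the end. C6-C11 of case A turns as well on the way. The measure is gas-phase electronic energy, from the starting minimum. The crossing costs a 19.2 kcal/mol barrier for case A. A single starting conformer stands behind each barrier. The end minus the start of case A comes to 0.6 kcal/mol, and the two count as level. The potential was trained to match ωB97M-V in def2-TZVPD.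

The walk along the pyridine ring of case B ends at the same kind of crossing. Of the four atoms beside the axis of case B, C15 bears a hydrogen, C21 bears a cyano group, C14 bears a hydrogen and C17 bears a methoxy group. At the transition state C21 of case B faces C14 and C15 faces C17. The angle between the two ring planes of case B reads 0° at the transition state, against about 50° at the start and about 50° at the end. At the saddle point the torsion C21-C19-C16-C17 of case B comes to 180°. Where C21 of case B passes C14, the nearest approach is C13···H14 at 2.08 Å; where C15 of case B passes C17, the nearest approach is H15···O12 at 1.95 Å. C19-C16 of case B goes from 1.48 Å at the start to 1.50 Å at the transition state and to 1.48 Å at the end. The angle C19-C16-C14 of case B is 121° at all three points. The energy profile of this passage contains a saddle point 8.3 kcal/mol above the start for case B. Each molecule has one located transition state here, and others may exist. The end of case B lies at 0.1 kcal/mol against the start, which counts as level. Case B passes over a barrier 10.9 kcal/mol lower than that of case A.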